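The ring in which the bonds change has five atoms, and the drawn reaction shows them: `Fc1ccc([N:3]=[N+:2]=[N-:5])cc1.C[N:9]=[C:6]=O>>C[n:9]1[n:5][n:2][n:3](-c2ccc(F)cc2)[c:6]1=O`. N3, N2 and N5 come from the azide, C6 and N9 from the isocyanate. The two new bonds are N3-C6 and N5-N9, and they close the ring. As drawn, from left to right, this step is a 1,3-dipolar cycloaddition of an organic azide to an isocyanate.

What has to be known before anyone quotes a barrier for this closure? Which kind of energy is meant, counted from which zero, and at which level? A height with no such label cannot be checked. So the terms come first: the level is ωB97M-V/def2-TZVP//B3LYP-D3(BJ)/def2-SVP in the gas phase, the energies are given in electronic energy and a barrier is counted from the separated molecules, unless something else is named. On those terms the calculation finds a barrier that comes to 27.0 kcal/mol in electronic energy above the separated molecules at ωB97M-V/def2-TZVP//B3LYP-D3(BJ)/def2-SVP in the gas phase.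

Is that height safe once the molecules are allowed to vibrate? Zero-point energy is the energy of vibration that a molecule retains even in its lowest vibrational state. With this term included, the step shows a barrier that comes to 27.6 kcal/mol in electronic energy with zero-point energy above the separated molecules at ωB97M-V/def2-TZVP//B3LYP-D3(BJ)/def2-SVP in the gas phase. The barrier, counted from the separated molecules, moves by 0.6 kcal/mol when electronic energy with zero-point energy takes the place of electronic energy at B3LYP-D3(BJ)/def2-SVP in the gas phase: the two values count as about the same.

What of enthalpy? The same saddle point carries a barrier that comes to 27.2 kcal/mol in enthalpy above the separated molecules at ωB97M-V/def2-TZVP//B3LYP-D3(BJ)/def2-SVP in the gas phase. The barrier, counted from the separated molecules, moves by 0.2 kcal/mol when enthalpy takes the place of electronic energy at B3LYP-D3(BJ)/def2-SVP in the gas phase: the two values count as about the same.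

A sceptic has to ask next about free energy. Here the step has a barrier that comes to 38.8 kcal/mol in free energy (harmonic, 1 atm) above the separated molecules at ωB97M-V/def2-TZVP//B3LYP-D3(BJ)/def2-SVP in the gas phase. The barrier, counted from the separated molecules, rises by 11.8 kcal/mol when free energy (harmonic, 1 atm) takes the place of electronic energy at B3LYP-D3(BJ)/def2-SVP in the gas phase.

Does the treatment of the low modes matter? Handled after Grimme, they yield a barrier that comes to 40.1 kcal/mol in free energy (low modes after Grimme, 1 atm) above the separated molecules at ωB97M-V/def2-TZVP//B3LYP-D3(BJ)/def2-SVP in the gas phase. The barrier, counted from the separated molecules, rises by 13.1 kcal/mol when free energy (low modes after Grimme, 1 atm) takes the place of electronic energy at B3LYP-D3(BJ)/def2-SVP in the gas phase.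

And what does the standard state do? The other choice gives a barrier that comes to 36.9 kcal/mol in free energy (harmonic, 1 M) above the separated molecules at ωB97M-V/def2-TZVP//B3LYP-D3(BJ)/def2-SVP in the gas phase, and with the Grimme treatment a barrier that comes to 38.2 kcal/mol in free energy (low modes after Grimme, 1 M) above the separated molecules at ωB97M-V/def2-TZVP//B3LYP-D3(BJ)/def2-SVP in the gas phase. The barrier, counted from the separated molecules, rises by 9.9 kcal/mol when free energy (harmonic, 1 M) takes the place of electronic energy at B3LYP-D3(BJ)/def2-SVP in the gas phase. The barrier, counted from the separated molecules, rises by 11.2 kcal/mol when free energy (low modes after Grimme, 1 M) takes the place of electronic energy at B3LYP-D3(BJ)/def2-SVP in the gas phase.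

One label is still open: the method behind the energy. What happens when the geometries stay and the method is exchanged? Level after level on the same structures (the saddle point and the minima on both sides, from B3LYP-D3(BJ)/def2-SVP), the barrier in electronic energy above the separated molecules in the gas phase reads 22.0 kcal/mol at B3LYP-D3(BJ)/def2-SVP, 26.8 kcal/mol at B3LYP/6-31G(d), 26.7 kcal/mol at B3LYP-D3(BJ)/def2-TZVP, 28.0 kcal/mol at M06-2X/6-311+G(d,p) and 27.0 kcal/mol at ωB97M-V/def2-TZVP. How far does each stand from the level that produced the geometries? Going from B3LYP-D3(BJ)/def2-SVP to B3LYP/6-31G(d)//B3LYP-D3(BJ)/def2-SVP, in electronic energy in the gas phase, raises the barrier, counted from the separated molecules, by 4.8 kcal/mol. Going from B3LYP-D3(BJ)/def2-SVP to B3LYP-D3(BJ)/def2-TZVP//B3LYP-D3(BJ)/def2-SVP, in electronic energy in the gas phase, raises the barrier, counted from the separated molecules, by 4.7 kcal/mol. Going from B3LYP-D3(BJ)/def2-SVP to M06-2X/6-311+G(d,p)//B3LYP-D3(BJ)/def2-SVP, in electronic energy in the gas phase, raises the barrier, counted from the separated molecules, by 6.0 kcal/mol.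

Where does the step lead? It ends in the five-membered ring of `Cn1nnn(-c2ccc(F)cc2)c1=O`. The path shows a reaction energy that comes to -24.2 kcal/mol in electronic energy between the minima at the two ends of the path at B3LYP-D3(BJ)/def2-SVP in the gas phase. The step has a reaction energy that comes to -28.0 kcal/mol in electronic energy between the minima at the two ends of the path at ωB97M-V/def2-TZVP//B3LYP-D3(BJ)/def2-SVP in the gas phase.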